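`[CH2:3]=[N+:5]=[N-:8].Fc1cc(F)cc([C:2]#[CH:6])c1`

Two bonds have to be made: C3-C2 and N8-C6. I write the step down as drawn: `[CH2:3]=[N+:5]=[N-:8].Fc1cc(F)cc([C:2]#[CH:6])c1>>Fc1cc(F)cc([C:2]2=[CH:6][N:8]=[N:5][CH2:3]2)c1`.

As drawn, from left to right, this step is a 1,3-dipolar cycloaddition of a diazo compound to an alkyne.

Now I read each partner on its own. In `[CH2:3]=[N+:5]=[N-:8]` the chain runs C3, N5, N8. C3 is the methylene end, N5 carries the formal positive charge and N8 the formal negative charge. In `Fc1cc(F)cc([C:2]#[CH:6])c1` the triple bond joins C2 and C6. C2 carries the benzene ring with its two fluorine atoms, and C6 carries a hydrogen.

Next I match the ends. C3 goes to C2, the carbon with the benzene ring. N8 goes to C6, the carbon with the hydrogen. I take that as drawn. Two bonds form, and the chain and the triple bond join up, so the product holds a ring of five atoms: C2, C6, N8, N5 and C3. In that ring C3-N5 drops to a single bond. C2-C6 is a triple bond on the left of the arrow and a double bond on the right. N5 and N8 stay neighbours. The formal charges are gone from the drawn product. The benzene ring and its fluorine atoms look the same on both sides.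

That settles the drawing. Now I need the energies, and I fix how they are counted: barriers are counted from the complex of the two partners; unless something else is named they are given in electronic energy, in the gas phase, at B3LYP-D3(BJ)/def2-SVP. For the bonds, by bond order is meant the Wiberg bond order in the IAO basis, by charge the IAO charge.

I start from the reactant end and watch two pairs of atoms, C3 with C2 and N8 with C6. In the calculation, at 26% of the stretch of the path in which the bonds change the electronic energy at B3LYP-D3(BJ)/def2-SVP in the gas phase is 17.3 kcal/mol above the complex of the two partners, with C3-C2 at 2.33 Å (bond order 0.22), N8-C6 at 2.34 Å (0.21).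

Where does the transition state lie?

The transition state lies at 32% of the stretch of the path in which the bonds change.

How high does it stand?

The calculation gives a barrier in electronic energy above the complex of the two partners at B3LYP-D3(BJ)/def2-SVP in the gas phase that comes to 17.8 kcal/mol. Beside it I set a barrier in electronic energy above the complex of the two partners at ωB97M-V/def2-TZVP//B3LYP-D3(BJ)/def2-SVP in the gas phase that comes to 19.5 kcal/mol.

How far have the bond changes come at the transition state?

Judged by how far the bond changes have come at the transition state, 27% on average (under 40% early, over 60% late), the transition state is early; the per cent of the stretch says where it lies on the way, which is another measure.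

I note the shape of the whole change as well: along the path the bonds change in one stage.

Then I return to the same two pairs, C3 with C2 and N8 with C6. The computed path has it that at 74% of the stretch of the path in which the bonds change the electronic energy at B3LYP-D3(BJ)/def2-SVP in the gas phase is 15.2 kcal/mol below the complex of the two partners, with C3-C2 at 1.70 Å (bond order 0.88), N8-C6 at 1.87 Å (0.79).

At 74% of that stretch the path is not yet at its end: the energy there lies 36.2 kcal/mol above the minimum at the product end of the path.

The step has a -51.4 kcal/mol reaction energy in electronic energy between the minima at the two ends of the path at B3LYP-D3(BJ)/def2-SVP in the gas phase.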